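In `C[N+:5]([C-:7](c1cccc(C(F)(F)F)c1)[CH:3]=[CH2:9])=[CH2:6]>>C[N:5]1[C:7](c2cccc(C(F)(F)F)c2)=[CH:3][CH2:9][CH2:6]1`, what has to be made and broken at C6-C9, C7-C3, N5-C6 and C3-C9, and what does the barrier of this step come to?

As drawn, from left to right, this step is a 1,5-electrocyclisation of a C-vinyl azomethine ylide.

The bond to be made is C6-C9, and it joins the two methylene ends of the reactant. No bond breaks as drawn: the other three changes are changes of order. N5-C6 drops to a single bond, C3-C9 drops to a single bond, and C7-C3 rises to a double bond.

The reactant is an open chain of five atoms, C6, N5, C7, C3 and C9, in that sequence. N5 bears a methyl group and a formal positive charge, and a double bond links it to the methylene carbon C6. A single bond links N5 to C7, which bears a formal negative charge. Beyond N5, C7 carries two substituents: a phenyl ring, with a trifluoromethyl group meta to C7, and the vinyl group of C3 and C9, in which C3 bears one hydrogen and C9 bears two.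

The product is a neutral five-membered ring of N5, C6, C9, C3 and C7. In it, C6 and C9 are methylene carbons bonded to each other, N5 bears the methyl group and three single bonds in all, and C7 bears the phenyl ring and the double bond to C3.

Both barriers are electronic energies in the gas phase, counted from the reactant at its lowest located minimum, on geometries from B3LYP-D3(BJ)/def2-SVP. The barrier of this step: 10.9 kcal/mol at B3LYP/def2-SVP; 11.1 kcal/mol at B3LYP-D3(BJ)/def2-SVP; the move, +0.2 kcal/mol. Its class, 93 steps computed alike, has a median of -0.5 kcal/mol for that change, with eight of ten from -1.0 kcal/mol to +0.1 kcal/mol: this step lies over the upper end of that span. A small median move, -0.5 kcal/mol: what counts on a next step of this class computed alike is the allowance, 0.6 kcal/mol around the barrier at B3LYP/def2-SVP with the median added: it held in eight of ten or more of these steps. This step's own sum, 10.4 kcal/mol, misses its barrier at B3LYP-D3(BJ)/def2-SVP by 0.7 kcal/mol: more than the allowance; with nothing added the two barriers lie 0.2 kcal/mol apart; this step is one of the 93 steps counted.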